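At the reactant end of the path stand two molecules, the diazo compound `COC(=O)C(C#N)=[N+]=[N-]` and its partner `N#CC(F)(F)F`. The reaction as drawn is `COC(=O)[C:3](C#N)=[N+:7]=[N-:1].FC(F)(F)[C:2]#[N:6]>>COC(=O)[C@:3]1(C#N)[N:7]=[N:1][N:6]=[C:2]1C(F)(F)F`. The step drawn here, read from left to right, is a 1,3-dipolar cycloaddition of a diazo compound to a cyano group.

In the diazo compound, C3 carries the ester group and a cyano group, and it is joined to a chain of two nitrogen atoms. N7 stands in the middle of that chain with the positive formal charge, and N1 stands at its end with the negative one. In the partner, C2 carries the trifluoromethyl group and is joined to N6 by a triple bond. The drawn product is a ring of five atoms, running C3, N7, N1, N6, C2 and back to C3. Two bonds form, C3-C2 and N1-N6, and they close this ring. C3-N7 drops to a single bond. C2-N6 is drawn triple on the left and double on the right. C3 keeps the ester group and its cyano group, so it becomes a ring carbon with four different neighbours, drawn as a stereocentre. C2 keeps the trifluoromethyl group. The formal charges of the diazo chain are absent from the drawn product.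

The path itself comes next. The setting, unless another is named: electronic energy, B3LYP-D3(BJ)/def2-SVP, the gas phase, with a barrier measured from the complex of the two partners. By bond order is meant the Wiberg bond order in the IAO basis, by charge the IAO charge. The pairs to watch along the path are C3 with C2 and N1 with N6. For these two pairs, the point at 26% of the stretch of the path in which the bonds change has an electronic energy at B3LYP-D3(BJ)/def2-SVP in the gas phase of 20.2 kcal/mol above the complex of the two partners, with 2.25 Å for C3-C2 (bond order 0.19), 2.32 Å for N1-N6 (0.13).

Where does the transition state lie? 48% of the stretch of the path in which the bonds change lies before the transition state. How high does it stand? The calculation gives a barrier of 25.5 kcal/mol above the complex of the two partners, in electronic energy at B3LYP-D3(BJ)/def2-SVP in the gas phase. Beside it stands a barrier of 28.3 kcal/mol above the complex of the two partners, in electronic energy at ωB97M-V/def2-TZVP//B3LYP-D3(BJ)/def2-SVP in the gas phase. And what is its character: early, central or late? At the transition state the two forming bonds stand, on average, at 41% of their change in bond order; under 40% counts as early and over 60% as late, so it is central; the per cent of the stretch measures something else, the place on the way. Along the path the bonds change in one stage.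

At the transition state the reacting atoms form a ring of five atoms. The non-reacting carbonyl group on C3 is s-cis there: its oxygen lies on the same side of its bond to C3 as the double bond C3-N7.

Back at C3-C2 and N1-N6, the point at 99% of the stretch of the path in which the bonds change has an electronic energy at B3LYP-D3(BJ)/def2-SVP in the gas phase of 9.7 kcal/mol above the complex of the two partners, with 1.54 Å for C3-C2 (bond order 0.92), 1.55 Å for N1-N6 (0.92). The point at 99% of that stretch is not the path's end: its energy stands 2.6 kcal/mol above the minimum at the product end of the path. The step carries a reaction energy that comes to 7.1 kcal/mol between the minima at the two ends of the path, in electronic energy at B3LYP-D3(BJ)/def2-SVP in the gas phase.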